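In `C1CC[S:7]C1.C[C:1](=[O:9])[O:8][OH:4]>>C1CC[S:7](=[O:4])C1.C[C:1]([OH:9])=[O:8]`, two bonds have to be made, S7-O4 and H4-O9, and two have to be broken, O4-H4 and O4-O8. The step drawn here, read from left to right, is an oxidation of a sulfide or thiophene at sulfur by a peracid. The sulfur partner, `C1CC[S:7]C1`, is a five-membered ring holding one sulfur atom. In the other partner, `C[C:1](=[O:9])[O:8][OH:4]`, the oxygen O4 carries H4 and is joined to O8, which is bonded to C1, and C1 also bears the doubly bonded O9. As drawn, O4 passes to S7 and H4 passes to O9. At C1, O8-C1 rises to a double bond and C1-O9 drops to a single bond.

The path between these structures has a saddle point, and the subject here is what is meant by its barrier. How high is that barrier? Does the number stay put when the kind of energy changes, and when the level of theory changes? In which direction does it move at each change, and by how much?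

A convention comes first: the level is ωB97M-V/def2-TZVP//B3LYP-D3(BJ)/def2-SVP in the gas phase and the energies are given in electronic energy, unless something else is named; a barrier is counted from the separated molecules. On that footing the calculation gives a 14.4 kcal/mol barrier in electronic energy above the separated molecules at ωB97M-V/def2-TZVP//B3LYP-D3(BJ)/def2-SVP in the gas phase. Electronic energy is the starting point of a ladder of quantities built on the same saddle point and the same separated molecules. Zero-point energy is the energy of vibration that every molecule retains in its lowest vibrational state. Including it, the saddle point has a 14.4 kcal/mol barrier in electronic energy with zero-point energy above the separated molecules at ωB97M-V/def2-TZVP//B3LYP-D3(BJ)/def2-SVP in the gas phase. Enthalpy comes next, with a 14.3 kcal/mol barrier in enthalpy above the separated molecules at ωB97M-V/def2-TZVP//B3LYP-D3(BJ)/def2-SVP in the gas phase.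

What happens at free energy, where the standard state and the handling of low modes also have to be chosen? The harmonic treatment arrives at a 25.0 kcal/mol barrier in free energy (harmonic, 1 atm) above the separated molecules at ωB97M-V/def2-TZVP//B3LYP-D3(BJ)/def2-SVP in the gas phase. The other standard state in that same treatment brings a 23.1 kcal/mol barrier in free energy (harmonic, 1 M) above the separated molecules at ωB97M-V/def2-TZVP//B3LYP-D3(BJ)/def2-SVP in the gas phase. Treating the low modes after Grimme yields a 26.3 kcal/mol barrier in free energy (low modes after Grimme, 1 atm) above the separated molecules at ωB97M-V/def2-TZVP//B3LYP-D3(BJ)/def2-SVP in the gas phase. That treatment with the other standard state yields a 24.4 kcal/mol barrier in free energy (low modes after Grimme, 1 M) above the separated molecules at ωB97M-V/def2-TZVP//B3LYP-D3(BJ)/def2-SVP in the gas phase. The comparison of kinds can also be drawn at the level that produced the geometries. Going from electronic energy to free energy (low modes after Grimme, 1 M) at B3LYP-D3(BJ)/def2-SVP in the gas phase raises the barrier, counted from the separated molecules, by 10.0 kcal/mol.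

How high does the same saddle point stand at the other levels? The barrier in electronic energy above the separated molecules in the gas phase, always with the saddle point and the minima on both sides as optimised at B3LYP-D3(BJ)/def2-SVP, comes to 2.8 kcal/mol at B3LYP-D3(BJ)/def2-SVP, 7.8 kcal/mol at PBE0-D3(BJ)/def2-TZVP, 13.6 kcal/mol at ωB97X-D/def2-SVP, 14.3 kcal/mol at ωB97X-D/def2-TZVP and 14.4 kcal/mol at ωB97M-V/def2-TZVP. Each of these can be set against the level of the geometry itself. Taking the series in turn, in electronic energy in the gas phase, the change from B3LYP-D3(BJ)/def2-SVP to PBE0-D3(BJ)/def2-TZVP//B3LYP-D3(BJ)/def2-SVP raises the barrier, counted from the separated molecules, by 5.0 kcal/mol. Next in the series, in electronic energy in the gas phase, the change from B3LYP-D3(BJ)/def2-SVP to ωB97X-D/def2-SVP//B3LYP-D3(BJ)/def2-SVP raises the barrier, counted from the separated molecules, by 10.8 kcal/mol. Last in the series, in electronic energy in the gas phase, the change from B3LYP-D3(BJ)/def2-SVP to ωB97X-D/def2-TZVP//B3LYP-D3(BJ)/def2-SVP raises the barrier, counted from the separated molecules, by 11.5 kcal/mol.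

The step leads to `[O:4]=[S:7]1CCCC1`, with O4 on S7, and to `C[C:1](=[O:8])[OH:9]`, with the former H4 on O9. The step ends with a reaction energy in electronic energy between the minima at the two ends of the path at B3LYP-D3(BJ)/def2-SVP in the gas phase that comes to -40.5 kcal/mol. The path also ends with a reaction energy in electronic energy between the minima at the two ends of the path at ωB97M-V/def2-TZVP//B3LYP-D3(BJ)/def2-SVP in the gas phase that comes to -51.7 kcal/mol.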